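Let us begin with what the forecaster could see: the structures, the bonds that change, the level and the medium. It could see no number of the calculation, so all it had was what we now put on the board: `C/[N+:8]([CH2-:3])=[CH:9]\C.COC(=O)OC[C:2]#[CH:6]>>COC(=O)OC[C:2]1=[CH:6][CH2:3][N:8](C)[C@H:9]1C`.

The step drawn here, read from left to right, is a 1,3-dipolar cycloaddition of an azomethine ylide to an alkyne.

Partner A is `[CH2-:3]/[N+:8](C)=[CH:9]/C`, which bears C3, N8 and C9, and partner B is `[CH:6]#[C:2]COC(=O)OC`, which bears C2 and C6.

Let us read the drawing slowly. In partner A, C3 is a bare methylene end, C9 carries a methyl group, and N8 stands between them with a methyl group of its own. In partner B, C6 is the terminal alkyne carbon, and C2 carries the methylene group that bears the carbonate. Two bonds must form, C9-C2 and C3-C6, and the ring that closes holds five atoms: C2, C6, C3, N8 and C9. C9-N8 drops to a single bond, and the triple bond between C2 and C6 becomes the double bond of the ring.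

Now the forecaster's reasoning. The forecaster reasoned that an ylide with only alkyl groups should be unstabilized and that the reaction should be strongly exothermic. It concluded that the transition state should sit early on the path. To the forecaster, C3-C6 joined the two ends with the largest frontier coefficients. It expected that bond to be the more advanced one at the transition state, and it expected C9-C2 between the two substituted ends to stay longer. On the barrier, the forecaster expected a small electronic part. It reasoned that bringing two molecules together should add a cost in free energy on top.

Now we turn to the calculation, and we start at the saddle point, which has a single imaginary frequency of 200i cm-1. Its geometry has a C3-C6 distance of 2.57 Å at the transition state. The forecast of 2.25 Å for C3-C6 proved 0.32 Å too short. At the other end of the forming ring we read a C9-C2 distance of 2.67 Å. The forecast of 2.45 Å for C9-C2 proved 0.22 Å too short. For scale, we write beside them a C3-C6 distance of 1.51 Å at the product end of the path and a C9-C2 distance of 1.53 Å.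

We need a common measure for the bonds next. The bond orders are of Wiberg's kind, in the IAO basis and the charges are IAO charges, at B3LYP-D3(BJ)/def2-SVP. The saddle point carries C3-C6 with a bond order of 0.18 at the transition state and C9-C2 with a bond order of 0.14. Put against the finished ring, C3-C6 has covered 15% of the way to its product bond order, and C9-C2 has covered 12% of the way to its product bond order. On average the two forming bonds stand at 14% of their change in bond order. The blind forecast that the transition state would be early holds: the saddle point is early.

We can also ask how the two new bonds compare. At the transition state, C3-C6 and C9-C2 are about equally far along, with a synchronicity of 0.91 at the transition state. The motion across the saddle point divides like this: C3-C6 makes up 59% of the stretching of the two forming bonds in the imaginary mode, and C9-C2 makes up 41% of the stretching of the two forming bonds in the imaginary mode. The bonds already present in the partners stand at C9-N8 with a bond order of 1.37 at the transition state, C3-N8 with a bond order of 1.34 and C2-C6 with a bond order of 2.68. Next we follow the charge between the molecules: partner A has given up 0.13 e of charge at the transition state, and partner B has taken up 0.13 e of charge at the transition state.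

Now the energetics. Unless something else is named, barriers are counted from the separated molecules and given in free energy (harmonic, 1 M), in the gas phase, at ωB97M-V/def2-TZVP//B3LYP-D3(BJ)/def2-SVP. We look at the frontier orbitals, where the gap from the HOMO of partner B to the LUMO of partner A at B3LYP-D3(BJ)/def2-SVP, 7.8 eV, is larger than the gap from the HOMO of partner A to the LUMO of partner B at B3LYP-D3(BJ)/def2-SVP, 4.2 eV. Bending each partner into its saddle-point shape has a price, and the electronic distortion energy of partner B at B3LYP-D3(BJ)/def2-SVP in the gas phase, 5.1 kcal/mol, is larger than that of partner A, 2.5 kcal/mol. Against that price we set an electronic interaction energy of -15.7 kcal/mol between the two distorted partners at the transition state at B3LYP-D3(BJ)/def2-SVP in the gas phase. Across the whole step, the calculation gives a reaction energy of -76.2 kcal/mol at ωB97M-V/def2-TZVP//B3LYP-D3(BJ)/def2-SVP in the gas phase, in free energy (harmonic, 1 M), between the separate, relaxed molecules of the two sides.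

That leaves the height of the climb. With the saddle point and the minima on both sides kept as optimised at B3LYP-D3(BJ)/def2-SVP, the barrier in free energy (harmonic, 1 M) above the separated molecules in the gas phase comes to 5.9 kcal/mol at B3LYP-D3(BJ)/def2-SVP, 13.7 kcal/mol at B3LYP/6-31G(d), 5.4 kcal/mol at B3LYP-D3(BJ)/6-31G(d), 7.6 kcal/mol at ωB97X-D/def2-SVP and 8.9 kcal/mol at ωB97M-V/def2-TZVP. The blind forecast of 22.0 kcal/mol for the barrier in free energy (harmonic, 1 M) above the separated molecules at ωB97M-V/def2-TZVP//B3LYP-D3(BJ)/def2-SVP in the gas phase proved 13.1 kcal/mol too high.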